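`C/[N:5]=[N+:8](\C)[N-:1]C(=O)C(F)(F)F.C[CH:2]=[CH2:3]>>C[N:5]1[N:8](C)[N:1](C(=O)C(F)(F)F)[C@@H:2](C)[CH2:3]1`

`C/[N:5]=[N+:8](\C)[N-:1]C(=O)C(F)(F)F.C[Se][CH:2]=[CH2:3]>>C[Se][C@H:2]1[N:1](C(=O)C(F)(F)F)[N:8](C)[N:5](C)[CH2:3]1`

The two reactions shown share their class: either one, taken from left to right as drawn, is a 1,3-dipolar cycloaddition of an azimine to an alkene.

Same in both, left-hand side: the azimine, a chain of three nitrogens with N8 in the middle. N5 and N8 each carry a methyl group, N1 carries the trifluoroacetyl group, N8 has the formal plus charge and N1 the formal minus charge. Its partner in both is an alkene between C2 and C3, with C3 as the methylene end. Right-hand side in both: one neutral molecule with a ring of five atoms, N5, N8, N1, C2 and C3.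

Bonds, same for both members: the right-hand side has two new ones. N5-C3 forms and N1-C2 forms. N5-N8 drops to a single bond, and so does C3-C2. The formal charges on N8 and N1 are gone.

The one changed group is the one on C2: a methyl group in the methyl member, a methylseleno group in the methylseleno member. Left-hand side: it stands directly on C2, an alkene carbon and one of the atoms whose bonds change, with C3 as its neighbour. Right-hand side: it stands on that same C2, now a ring carbon bonded to N1 and C3. In the methylseleno member selenium is the atom attached to C2, and the methyl group is on selenium.

Right-hand side less left-hand side, taken between the separate, relaxed molecules of the two sides: that is either member's reaction energy; structures are not part of the comparison: reactants and products are the gas-phase ones in both media; two reaction energies within 1.0 kcal/mol of each other are too close to call; otherwise the more negative one is named as the lower; the reaction energies compared are electronic ones, from the single level B3LYP-D3(BJ)/def2-SVP.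

In the gas phase the methyl member shows a reaction energy of -49.9 kcal/mol, the methylseleno member one of -49.6 kcal/mol, 0.3 kcal/mol from each other: no lower member is named.

For the reaction energy in a conductor-like polarizable continuum model of toluene the calculation returns -46.2 kcal/mol for the methyl member and -45.1 kcal/mol for the methylseleno member; the methyl member's reaction energy is the lower of the two, by 1.1 kcal/mol.

Run the methylseleno member's reaction forwards and the methyl member's backwards, on paper: the energy of that exchange is the methylseleno member's reaction energy less the methyl member's.

The methyl member's reaction energy shifts by +3.7 kcal/mol between the gas phase and the conductor-like model of toluene; the methylseleno member's shifts by +4.5 kcal/mol; the difference was +0.3 kcal/mol and becomes +1.1 kcal/mol: a change of 0.8 kcal/mol.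

Within the class (289 counted pairs from 214 reactions), one reaction energy shifts by 3.3 kcal/mol and a pair's difference by 0.5 kcal/mol (median sizes); in eight pairs out of ten the difference changes by 0.9 kcal/mol at most; ranking is possible in the gas phase for 224 pairs: in the conductor-like model of toluene the ranking comes out the same in 207, opposite in none, too close to call in 17; this pair is one of the pairs counted for the class.

For a pair of the class that was not counted, take the difference as it stands in the gas phase and use that value in the conductor-like model of toluene: eight pairs out of ten stay within 0.9 kcal/mol; of the 224 ranked pairs the ranking survives in 207; a difference changes by 0.5 kcal/mol in the median, a reaction energy on its own shifts by 3.3 kcal/mol: at least twice as much; the 0.9 kcal/mol reflects how the differences scatter, not how accurate the continuum model is.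

Held against that rule, this pair's difference changes by 0.8 kcal/mol, within the rule's 0.9 kcal/mol; in the gas phase no lower member can be named, while in the conductor-like model of toluene the methyl member lies lower.

How often such an estimate holds was counted on some computed cases of the class; for further cases it may hold less often.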